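On seeing the two structures, the forecaster reasoned that this would be a poorly matched pair. It reasoned that the trifluoromethyl group would pull density out of the four-carbon component, and it thought that the cyano group and the chlorine would do the same to the two-carbon component. With a good donor on neither side, the forecaster expected weak charge transfer at the transition state, and it expected a barrier above that of an unsubstituted diene with a simple activated alkene. The forecaster also thought that the meeting of the two substituted carbons would add to the cost. For the geometry, the forecaster judged that the unsubstituted methylene end should be the better nucleophile and that the chlorine-bearing carbon should be the better electrophile. The new bond between those two was expected to be the shorter one, and the bond between the two substituted carbons was expected to stay longer. Bonding was pictured as only partly developed at both sites, and the transition state was guessed to be central.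

Now the structures as drawn. In `FC(F)(F)/[CH:3]=[CH:9]/[CH:1]=[CH2:7].N#C/[CH:6]=[CH:2]/Cl>>N#C[C@H:6]1[C@@H:3](C(F)(F)F)[CH:9]=[CH:1][CH2:7][C@@H:2]1Cl`, partner A is `[CH2:7]=[CH:1]/[CH:9]=[CH:3]/C(F)(F)F`, which bears C1, C3, C7 and C9, and partner B is `N#C/[CH:6]=[CH:2]/Cl`, which bears C2 and C6. C7 is the methylene end, C3 carries the trifluoromethyl group, C6 carries the cyano group and C2 the chlorine. C7-C2 forms and C3-C6 forms, so a six-membered ring closes. C7-C1 drops to a single bond, C9-C3 drops to a single bond, C2-C6 drops to a single bond, and C1-C9 rises to a double bond. According to the calculation, the path runs in one stage, through an endo transition state in which the reacting atoms form a ring of six, with a single imaginary frequency of 516i cm-1.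

What does that ring look like at the saddle point? The optimised structure has a C7-C2 distance of 2.18 Å at the transition state. On this bond, the forecast of 2.14 Å for C7-C2 was 0.04 Å too short, which counts as a hit. The other new bond shows a C3-C6 distance of 2.31 Å. The forecast of 2.38 Å for C3-C6 was 0.07 Å too long, which counts as a hit.

How high is the climb? A word on conventions is needed here: the level is ωB97X-D/def2-SVP//B3LYP-D3(BJ)/def2-SVP in the gas phase and the energies are given in electronic energy, unless something else is named; a barrier is counted from the separated molecules. The cost can be split between the two molecules: the 20.5 kcal/mol of electronic energy to distort partner A, the 12.4 kcal/mol of electronic energy to distort partner B and the electronic interaction energy of -18.6 kcal/mol between them add up to the barrier of 14.3 kcal/mol in electronic energy above the separated molecules at B3LYP-D3(BJ)/def2-SVP in the gas phase. The choice of method matters for the number: with the saddle point and the minima on both sides kept as optimised at B3LYP-D3(BJ)/def2-SVP, the barrier in electronic energy above the separated molecules in the gas phase comes to 14.3 kcal/mol at B3LYP-D3(BJ)/def2-SVP, 14.0 kcal/mol at B3LYP-D3(BJ)/6-31G(d), 19.3 kcal/mol at B3LYP-D3(BJ)/def2-TZVP, 16.5 kcal/mol at M06-2X/6-31G(d) and 18.7 kcal/mol at ωB97X-D/def2-SVP. The value to set against the estimate is a barrier of 18.7 kcal/mol in electronic energy above the separated molecules at ωB97X-D/def2-SVP//B3LYP-D3(BJ)/def2-SVP in the gas phase. Here the blind forecast of 27.0 kcal/mol for the barrier in electronic energy above the separated molecules at ωB97X-D/def2-SVP//B3LYP-D3(BJ)/def2-SVP in the gas phase was 8.3 kcal/mol too high.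

The remaining question is how far along the path the saddle point lies. For what comes next, charges are IAO charges and bond orders are Wiberg bond orders in the IAO basis, at B3LYP-D3(BJ)/def2-SVP. The computed bond orders say that C7-C2 has covered 40% of the way to its product bond order at the transition state and that C3-C6 has covered 32% of the way to its product bond order. On average the two forming bonds stand at 36% of their change in bond order. As to where the saddle point sits, the blind forecast that the transition state would be central does not hold: the transition state is early.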